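In the step `C=[C:1](C)[CH2:6]/[C:5](C)=[N:2]/N>>C=[C:1](C)[N:2](N)[C:5](C)=[CH2:6]`, C1 carries a methyl group and a methylene end joined to it by a double bond, C5 carries a methyl group, and N2 carries an amino group.

By its class are meant the steps of two public data sets, computed anew, that share its pattern of bonds formed, broken and changed in order between the same elements.

What is the reactant? It is a hydrazone, with C5 double-bonded to N2 and the amino group attached to N2. C6 is a methylene carbon with two hydrogens, and it links C5 to the alkene carbon C1. The open chain runs from the methylene end through C1 and C6 to C5, then on to N2 and the amino nitrogen. Neither molecule as drawn holds a ring, and neither bears a formal charge.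

Which bonds change? One bond forms and one breaks. The C6-C1 bond breaks and the C1-N2 bond forms, so C1 moves from C6 to N2 and takes its methyl group and its methylene end with it. The C6-C5 bond rises to a double bond, and the C5-N2 bond drops to a single bond. No hydrogen changes place, and reactant and product are isomers.

Which atoms take part at the saddle point? There C1, N2, C5 and C6 form a ring of four atoms.

What is new in the product? N2 now bears three groups: the amino group, the alkenyl group built on C1, and the alkenyl group built on C5. C6, with its two hydrogens, is the new methylene end on C5.

Barriers from the minimum at the reactant end of the path, in electronic energy, in the gas phase, on geometries optimised at B3LYP-D3(BJ)/def2-SVP. Between B3LYP/def2-SVP and B3LYP-D3(BJ)/def2-SVP this step's barrier moves by -0.6 kcal/mol: from 70.7 kcal/mol to 70.1 kcal/mol. Among the 282 steps of its class computed alike the median move is -0.1 kcal/mol; between -0.8 kcal/mol and +0.5 kcal/mol lie eight of ten: this step lies inside that span. Between B3LYP/def2-SVP and B3LYP-D3(BJ)/def2-SVP the class's median move is small, -0.1 kcal/mol: on a next step of this class computed alike it is the allowance that counts: 0.7 kcal/mol around the barrier at B3LYP/def2-SVP with the median added, as in eight of ten or more of these steps. On this step itself 70.7 kcal/mol with the median added gives 70.6 kcal/mol, 0.5 kcal/mol from the 70.1 kcal/mol at B3LYP-D3(BJ)/def2-SVP: within that allowance; without the median added the miss is 0.6 kcal/mol; this step is one of the 282 steps counted.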